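`CC(C)Cc1cccc[c:7]1-[c:4]1[n:6][o:1][c:5](=O)[o:9]1`

As a bench chemist I start with what sits around the reacting atoms. An aryl ring hangs on C4 through the C7-C4 bond, and an isobutyl group stands on the ring carbon next to C7. C4 belongs to a five-membered ring made of C4, N6, O1, C5 and O9. N6 is bonded to O1 in that ring, and C5 carries a carbonyl oxygen between O1 and O9. The step as drawn is `CC(C)Cc1cccc[c:7]1-[c:4]1[n:6][o:1][c:5](=O)[o:9]1>>CC(C)Cc1cccc[c:7]1[N:6]=[C:4]=[O:9].O=[C:5]=[O:1]`.

As drawn, from left to right, this step is a loss of carbon dioxide from a dioxazolone to an isocyanate (the Lossen type).

Three bonds break as drawn, C7-C4, N6-O1 and C5-O9, and one forms, C7-N6. So the aryl carbon moves from C4 to N6, and C5 leaves with O1 and its carbonyl oxygen as carbon dioxide.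

The forecaster reasoned that the aryl group would slide across to N6 as N6-O1 stretched, all in one concerted move. It reasoned that this sliding should keep the barrier beneath the cost of outright homolysis of N6-O1. The aryl ring was expected to be a good migrating group. The isobutyl group should twist that ring slightly and add a little to the barrier. Carbon dioxide should be an excellent leaving fragment, and the forecaster reasoned that its strong bonds and the new carbon-nitrogen bond would more than repay the bonds broken.

Before any energy, a word on terms: unless something else is named, an energy here is an electronic energy at ωB97M-V/def2-TZVP on geometries from B3LYP-D3(BJ)/def2-SVP in the gas phase, and a barrier is counted from the reactant at its lowest located minimum. The calculation finds a barrier in electronic energy above the reactant at its lowest located minimum at ωB97M-V/def2-TZVP//B3LYP-D3(BJ)/def2-SVP in the gas phase that comes to 42.7 kcal/mol. On the height of the climb, the blind forecast of 38.0 kcal/mol for the barrier in electronic energy above the reactant at its lowest located minimum at ωB97M-V/def2-TZVP//B3LYP-D3(BJ)/def2-SVP in the gas phase was 4.7 kcal/mol too low.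

That bare figure is only the first of several for one and the same saddle point. Zero-point energy comes in next, with a barrier in electronic energy with zero-point energy above the reactant at its lowest located minimum at ωB97M-V/def2-TZVP//B3LYP-D3(BJ)/def2-SVP in the gas phase that comes to 39.4 kcal/mol.

The enthalpy of activation is the difference in heat content between the saddle point and the reactant, which is the electronic energy difference plus the zero-point and thermal energy. For this step we have a barrier in enthalpy above the reactant at its lowest located minimum at ωB97M-V/def2-TZVP//B3LYP-D3(BJ)/def2-SVP in the gas phase that comes to 40.2 kcal/mol.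

Turning to free energy, the step shows a barrier in free energy (harmonic, 1 atm) above the reactant at its lowest located minimum at ωB97M-V/def2-TZVP//B3LYP-D3(BJ)/def2-SVP in the gas phase that comes to 38.1 kcal/mol. With the low modes treated apart, the figure is a barrier in free energy (low modes after Grimme, 1 atm) above the reactant at its lowest located minimum at ωB97M-V/def2-TZVP//B3LYP-D3(BJ)/def2-SVP in the gas phase that comes to 38.6 kcal/mol. Moving the standard state gives a barrier in free energy (harmonic, 1 M) above the reactant at its lowest located minimum at ωB97M-V/def2-TZVP//B3LYP-D3(BJ)/def2-SVP in the gas phase that comes to 38.1 kcal/mol and a barrier in free energy (low modes after Grimme, 1 M) above the reactant at its lowest located minimum at ωB97M-V/def2-TZVP//B3LYP-D3(BJ)/def2-SVP in the gas phase that comes to 38.6 kcal/mol.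

And from where does the count start? The path has a zero of its own, and it yields a barrier in electronic energy above the minimum at the reactant end of the path at ωB97M-V/def2-TZVP//B3LYP-D3(BJ)/def2-SVP in the gas phase that comes to 41.8 kcal/mol.

Now to where the step leads. The step has a reaction energy in electronic energy between the minima at the two ends of the path at ωB97M-V/def2-TZVP//B3LYP-D3(BJ)/def2-SVP in the gas phase that comes to -43.7 kcal/mol. The geometry method reports a reaction energy in electronic energy between the minima at the two ends of the path at B3LYP-D3(BJ)/def2-SVP in the gas phase that comes to -48.9 kcal/mol. The products show a reaction energy in electronic energy between the separate, relaxed molecules of the two sides at ωB97M-V/def2-TZVP//B3LYP-D3(BJ)/def2-SVP in the gas phase that comes to -39.6 kcal/mol. The blind forecast of -57.0 kcal/mol for the reaction energy in electronic energy between the separate, relaxed molecules of the two sides at ωB97M-V/def2-TZVP//B3LYP-D3(BJ)/def2-SVP in the gas phase was 17.4 kcal/mol too low.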